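`C[CH:9]=[CH2:6].O[CH:7]1O[CH:5]1[OH:4]`

The step starts from two molecules, and the groups at their reacting atoms can be read off as drawn. In propene, a methyl group and one hydrogen sit on C9 of the double bond, and C6 at its other end is a terminal methylene carbon. The partner is an oxirane, a three-membered ring of C7, C5 and one ring oxygen. C7 carries a hydroxyl group and one hydrogen, and C5 carries one hydrogen and the hydroxyl group made up of O4 and H4. The reaction as drawn is `C[CH:9]=[CH2:6].O[CH:7]1O[CH:5]1[OH:4]>>C[CH2:9][CH2:6][CH:7](O)O[CH:5]=[O:4]`. What is called its class here: steps of two public data sets, computed anew, whose bonds form, break and change in order between the same elements and in the same pattern as this one's. C7-C6 forms and joins the terminal carbon of propene to the ring carbon C7. C9-C6 drops to a single bond. H4-C9 forms and places the hydroxyl hydrogen on the carbon that bears the methyl group. O4-H4 breaks, and C5-O4 rises to a double bond. C7-C5 breaks and opens the oxirane between its two carbons, while the ring oxygen stays bonded to both. At the saddle point, the reacting atoms H4, C9, C6, C7, C5 and O4 form a ring of six atoms. The product is a formate ester: C5 now bears a carbonyl oxygen, O4, and keeps its hydrogen and the former ring oxygen. That oxygen links C5 to C7, which now bears a propyl chain through C6 beside its hydroxyl group and hydrogen. Both barriers are electronic energies in the gas phase, counted from the separated molecules, on geometries from B3LYP-D3(BJ)/def2-SVP. -5.6 kcal/mol: by so much this step's barrier moves from B3LYP/def2-SVP, 44.5 kcal/mol, to B3LYP-D3(BJ)/def2-SVP, 38.9 kcal/mol. That move has a median of -6.6 kcal/mol in its class (68 steps computed alike) and runs from -8.1 kcal/mol to -5.6 kcal/mol in eight of ten: this step lies at the upper edge of that span. What to allow for on a next step of this class computed alike: 1.5 kcal/mol around the barrier at B3LYP/def2-SVP with the class's median added, as in eight of ten or more of these steps. On this step itself 44.5 kcal/mol with the median added gives 37.9 kcal/mol, 1.0 kcal/mol from the 38.9 kcal/mol at B3LYP-D3(BJ)/def2-SVP: within that allowance; taken as it is, the barrier at B3LYP/def2-SVP misses that at B3LYP-D3(BJ)/def2-SVP by 5.6 kcal/mol; this step is itself among the 68 steps counted.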